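What happens to the bonds in this rearrangement, and how high is its barrier?

Begin with the ring of six reacting atoms at the saddle point of `CN(C)[C:4](=[CH2:8])[O:9][CH2:5]/[CH:2]=[CH:6]/C#N>>CN(C)[C:4]([CH2:8][C@@H:6](C#N)[CH:2]=[CH2:5])=[O:9]`: C8, C4, O9, C5, C2 and C6, arranged as a chair. Now read the reactant atom by atom. C8 is a methylene end, double-bonded to C4. C4 also carries the dimethylamino group and O9. O9 is joined by a single bond to C5, a second methylene, and C5 is joined to C2. C2 is double-bonded to C6, and C6 carries the cyano group and one hydrogen. So the reactant holds a chain of six atoms with a double bond at each end, and O9-C5 is the single bond in its middle. The two end atoms of that chain are C8 and C6, and they are not bonded in the reactant.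

Now the product. C8 and C6 are bonded there: C8-C6 forms. O9 has parted from C5: O9-C5 breaks. C4 holds O9 as a carbonyl oxygen, so C4-O9 rises to a double bond and C8-C4 drops to a single bond. At the other end of the chain, C5-C2 rises to a double bond and C2-C6 drops to a single bond. C4 keeps the dimethylamino group, so this end of the molecule is a dimethylamide group, with C8 as the methylene next to it. C2 and C5 make a vinyl group on C6. C6 carries four different groups, namely hydrogen, the cyano group, the vinyl group and C8, and the product is drawn with one configuration at this stereocentre. No atom enters or leaves, so reactant and product are isomers. All six changes belong to one step, with one saddle point between the two minima.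

Each number in a solvent rests on single points at the gas-phase geometries, in electronic energy at B3LYP-D3(BJ)/def2-SVP, and is set against the gas phase; the barrier is counted from the minimum at the reactant end of the path; up to 0.5 kcal/mol counts as about the same. For this rearrangement the calculation finds a barrier of 18.6 kcal/mol in the gas phase. Acetonitrile lowers the barrier by 0.3 kcal/mol in the conductor-like model and raises it by 0.1 kcal/mol in SMD: both count as about the same as in the gas phase. Toluene lowers the barrier by 0.2 kcal/mol in the conductor-like model and leaves it unchanged to the tenth of a kcal/mol in SMD: both count as about the same as in the gas phase. Acetonitrile and toluene leave the barrier about where the other does, 0.1 kcal/mol apart, both in the conductor-like model. By charge is meant the IAO charge. The labelled atoms are C8, C4, O9, C5, C2 and C6, the six-atom chain of the reactant as drawn, and at them C8-C6 forms, O9-C5 breaks, C4-O9 and C5-C2 each rise to a double bond, and C8-C4 and C2-C6 each drop to a single bond. At the transition state the labelled atoms bear 0.18 e more charge, signs aside, than at the reactant end of the path. Take 100 steps computed alike whose labelled atoms bear over 0.10 e more charge, signs aside, at the transition state: acetonitrile in the conductor-like model lowers the barrier in 71 of them, leaves it about the same in 20 and raises it in 9; this step is among the 20 with about the same barrier; in SMD acetonitrile leaves this step's barrier about the same.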